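Groups first, straight off the drawing: `[H]/[N:7]=[CH:9]\C=C.C[C:3](C)([NH2:5])[CH3:2]>>C[C:3](C)=[NH:5].C=C[CH:9]([NH2:7])[CH3:2]`. The imine `[H]/[N:7]=[CH:9]\C=C` has N7 bearing one hydrogen and a double bond to C9, while C9 bears one hydrogen and a vinyl group. The imine double bond and the vinyl double bond are joined by a single bond at C9. The amine `C[C:3](C)([NH2:5])[CH3:2]` is tert-butylamine: C3 carries three methyl groups, one of them labelled C2, and the amino nitrogen N5, which bears H5 and one further hydrogen. Neither molecule has a ring, and every species in this step is drawn neutral. The steps of its class are taken from two public data sets and computed anew: those in which the same pattern of bonds between the same elements forms, breaks and changes in order.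

Now the changes. Two bonds form, two break, and two change order. C3-C2 breaks and C2-C9 forms, so the methyl group C2 passes from C3 to the imine carbon C9. N5-H5 breaks and H5-N7 forms, so H5 passes from the amine nitrogen to the imine nitrogen. C3-N5 rises to a double bond. C9-N7 drops to a single bond. At the saddle point the reacting atoms form a ring of six atoms, running C2, C3, N5, H5, N7, C9 and back to C2. The vinyl group on C9 and the two unlabelled methyl groups on C3 stay as drawn on both sides. New on the right: `C[C:3](C)=[NH:5]` has C3 carrying its two remaining methyl groups and a double bond to N5, which keeps one hydrogen. In `C=C[CH:9]([NH2:7])[CH3:2]`, C9 now bears the methyl group C2 and an amino group, and N7 bears the former H5 and its original hydrogen.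

Both barriers are electronic energies in the gas phase, counted from the separated molecules, on geometries from B3LYP-D3(BJ)/def2-SVP. -7.3 kcal/mol: by so much this step's barrier moves from B3LYP/def2-SVP, 71.9 kcal/mol, to B3LYP-D3(BJ)/def2-SVP, 64.6 kcal/mol. In its class, 88 steps computed alike, the same change comes to -7.2 kcal/mol in the median and to between -8.4 kcal/mol and -5.7 kcal/mol in eight of ten: this step lies inside that span. The barrier at B3LYP/def2-SVP with the class's median added came within 1.5 kcal/mol of the barrier at B3LYP-D3(BJ)/def2-SVP in eight of ten or more of these steps: allow for as much on a next step of the class. For this step too the sum came within the allowance: 64.7 kcal/mol, 0.1 kcal/mol from its barrier at B3LYP-D3(BJ)/def2-SVP; with nothing added the two barriers lie 7.3 kcal/mol apart; this step is one of the 88 steps counted.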